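Two bonds have to be made in `C[C:6](C)=[N+:3]=[N-:8].Clc1ccccc1C[C:2]#[CH:5]>>C[C:6]1(C)[N:3]=[N:8][CH:5]=[C:2]1Cc1ccccc1Cl`: C6-C2 and N8-C5. We find no bond broken outright in this drawing. C6-N3 drops to a single bond, and C2-C5 drops from a triple to a double bond. The step drawn here, read from left to right, is a 1,3-dipolar cycloaddition of a diazo compound to an alkyne.

Let us read the rest off the board. C6 carries two methyl groups, C5 carries a hydrogen, and C2 carries the methylene group with the chlorophenyl ring. In the diazo compound, N3 bears the formal positive charge and N8 the negative one. At the saddle point the reacting atoms C6, N3, N8, C5 and C2 form a ring of five atoms. That saddle point and the minima on both sides are optimised at B3LYP-D3(BJ)/def2-SVP, and every other level we write up today is a single point on those geometries.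

How high is the barrier at that level? What does the whole step come to? And how far do those two numbers differ from level to level? What follows is electronic energy at B3LYP-D3(BJ)/def2-SVP in the gas phase, with each barrier counted from the separated molecules, wherever nothing else is named. The calculation arrives at a barrier of 9.2 kcal/mol at B3LYP-D3(BJ)/def2-SVP in the gas phase, in electronic energy, above the separated molecules. For the whole step, read from left to right, it has a -58.1 kcal/mol reaction energy at B3LYP-D3(BJ)/def2-SVP in the gas phase, in electronic energy, between the separate, relaxed molecules of the two sides.

These two entries are our reference on the board. We keep the basis set and move to ωB97X-D/def2-SVP. What does this single point make of the saddle point? We write down a barrier of 12.1 kcal/mol at ωB97X-D/def2-SVP//B3LYP-D3(BJ)/def2-SVP in the gas phase, in electronic energy, above the separated molecules. For the step as a whole we note a -64.2 kcal/mol reaction energy at ωB97X-D/def2-SVP//B3LYP-D3(BJ)/def2-SVP in the gas phase, in electronic energy, between the separate, relaxed molecules of the two sides. With B3LYP-D3(BJ)/def2-SVP as the reference, ωB97X-D/def2-SVP//B3LYP-D3(BJ)/def2-SVP gives a barrier, counted from the separated molecules, that is 2.9 kcal/mol higher, in electronic energy in the gas phase.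

Now we take one functional at two basis sets, starting with M06-2X/6-31G(d). For the saddle point we get a barrier of 12.4 kcal/mol at M06-2X/6-31G(d)//B3LYP-D3(BJ)/def2-SVP in the gas phase, in electronic energy, above the separated molecules. The step as a whole comes to a -62.4 kcal/mol reaction energy at M06-2X/6-31G(d)//B3LYP-D3(BJ)/def2-SVP in the gas phase, in electronic energy, between the separate, relaxed molecules of the two sides. With B3LYP-D3(BJ)/def2-SVP as the reference, M06-2X/6-31G(d)//B3LYP-D3(BJ)/def2-SVP gives a barrier, counted from the separated molecules, that is 3.2 kcal/mol higher, in electronic energy in the gas phase.

We stay with that functional and write M06-2X/def2-TZVP in the next column. How far from our reference does this entry stand? This single point yields a barrier of 15.5 kcal/mol at M06-2X/def2-TZVP//B3LYP-D3(BJ)/def2-SVP in the gas phase, in electronic energy, above the separated molecules. Across the whole step it yields a -54.9 kcal/mol reaction energy at M06-2X/def2-TZVP//B3LYP-D3(BJ)/def2-SVP in the gas phase, in electronic energy, between the separate, relaxed molecules of the two sides. With B3LYP-D3(BJ)/def2-SVP as the reference, M06-2X/def2-TZVP//B3LYP-D3(BJ)/def2-SVP gives a barrier, counted from the separated molecules, that is 6.3 kcal/mol higher, in electronic energy in the gas phase.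

We hold that basis set and turn to ωB97M-V/def2-TZVP, the final column on our board. What do the same two questions bring here? The calculation returns a barrier of 13.2 kcal/mol at ωB97M-V/def2-TZVP//B3LYP-D3(BJ)/def2-SVP in the gas phase, in electronic energy, above the separated molecules. The whole step stands at a -60.5 kcal/mol reaction energy at ωB97M-V/def2-TZVP//B3LYP-D3(BJ)/def2-SVP in the gas phase, in electronic energy, between the separate, relaxed molecules of the two sides. With B3LYP-D3(BJ)/def2-SVP as the reference, ωB97M-V/def2-TZVP//B3LYP-D3(BJ)/def2-SVP gives a barrier, counted from the separated molecules, that is 4.0 kcal/mol higher, in electronic energy in the gas phase.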